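`C[N+:8](=[CH2:6])[C-:7](C#N)[CH:9]=[O:2]`

A: Both reactions share one skeleton. A methylene end, C6, is double-bonded to N8, which carries a formal positive charge and a methyl group. N8 is also bonded to C7, which carries a formal negative charge, the cyano group and the carbonyl carbon C9. In both reactions O2 closes onto C6: C6-O2 forms, C7-C9 rises to a double bond, N8-C6 drops to a single bond, and C9-O2 drops to a single bond.

B: And the ring that comes out?

A: Each product contains a five-membered ring with the cyano group still in place.

B: Then what differs between the two?

A: One group on C9: hydrogen in `[CH2:6]=[N+:8](C)[C-:7](C#N)[CH:9]=[O:2]`, tert-butyl in `[CH2:6]=[N+:8](C)[C-:7](C#N)[C:9](=[O:2])C(C)(C)C`. C9 gains no new bond, but it belongs to two bonds that change, and it stands next to O2, the atom that takes up the new bond.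

B: Two questions, then. How high is the barrier with each group on C9? And does the group touch the progress of the new bond?

A: Take the barrier. Barriers are counted from the reactant at its lowest located minimum; unless something else is named they are given in electronic energy, in the gas phase, at ωB97M-V/def2-TZVP//B3LYP-D3(BJ)/def2-SVP. As computed, from the hydrogen member to the tert-butyl member the barrier in electronic energy above the reactant at its lowest located minimum at ωB97M-V/def2-TZVP//B3LYP-D3(BJ)/def2-SVP in the gas phase goes down by 2.2 kcal/mol, from 8.6 kcal/mol to 6.4 kcal/mol.

B: Now look at each transition state. The group stands next to O2. The bond to ask about is C6-O2. How far has it come in each member?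

A: Bond orders are Wiberg bond orders in the IAO basis, at B3LYP-D3(BJ)/def2-SVP. In the calculation, the share of its change in bond order that C6-O2 has made at the transition state of the hydrogen member, 36%, and that at the transition state of the tert-butyl member, 34%, are about the same.

B: And where does each saddle point stand on the path from open chain to ring?

A: On the computed path, the transition state is early in both members.

B: Where does the step end, with the ring closed?

A: With both rings closed, the calculation has it that the reaction energy in electronic energy between the separate, relaxed molecules of the two sides at ωB97M-V/def2-TZVP//B3LYP-D3(BJ)/def2-SVP in the gas phase for the hydrogen member, -7.3 kcal/mol, is higher than that for the tert-butyl member, -10.4 kcal/mol.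

B: And the barriers at the level of the geometries themselves?

A: Computed there, the barrier in electronic energy above the reactant at its lowest located minimum at B3LYP-D3(BJ)/def2-SVP in the gas phase for the hydrogen member, 11.1 kcal/mol, is higher than that for the tert-butyl member, 8.3 kcal/mol.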